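On the board we have `COc1ccc([NH2+:9][BH3-:8])cc1` and `C[N:4]=[CH2:3]`. Let us read what is drawn. N9 carries H9, B8 and a ring with a methoxy group in the para position. H8 is one of the hydrogens on B8. Across from them, N4 carries a methyl group and C3 is a methylene end. This is the 4-methoxyphenyl member, and the whole step is `COc1ccc([NH2+:9][BH3-:8])cc1.C[N:4]=[CH2:3]>>COc1ccc([NH:9][BH2:8])cc1.C[NH:4][CH3:3]`. We see H9-N9 break and H9-N4 form, while B8-H8 breaks and H8-C3 forms.

Now our one change. The 4-fluorophenyl member starts from `[BH3-:8][NH2+:9]c1ccc(F)cc1`, with fluorine in the para position of the ring, and the imine stays as it was. The ring sits on N9, an atom that loses a bond, and the para position lies further off.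

From the structures one would expect the two halves of the transfer to respond differently to this group. A fluoro ring should make H9 more acidic and ease its loss. A methoxy ring should push density through N9 onto B8 and ease the delivery of H8 to C3. The forecaster judged that the hydride side would outweigh the proton side. The forecaster expected the 4-methoxyphenyl member to have the lower barrier, and it expected a definite gap between the two.

Energies are given in electronic energy at ωB97M-V/def2-TZVP//B3LYP-D3(BJ)/def2-SVP in the gas phase and a barrier is counted from the separated molecules, unless something else is named. On the direction of the effect, the blind forecast that the 4-methoxyphenyl member would have the lower barrier does not hold: the barrier in electronic energy above the separated molecules at ωB97M-V/def2-TZVP//B3LYP-D3(BJ)/def2-SVP in the gas phase for the 4-fluorophenyl member, 9.5 kcal/mol, is lower than that for the 4-methoxyphenyl member, 10.9 kcal/mol. The blind forecast of 1.2 kcal/mol for the gap by which the 4-methoxyphenyl member would lie below the other, both barriers taken in electronic energy above the separated molecules at ωB97M-V/def2-TZVP//B3LYP-D3(BJ)/def2-SVP in the gas phase, came out 2.6 kcal/mol too large. Stepping from one member to the other, the barrier in electronic energy above the separated molecules at ωB97M-V/def2-TZVP//B3LYP-D3(BJ)/def2-SVP in the gas phase of the 4-methoxyphenyl member lies 1.4 kcal/mol above that of the 4-fluorophenyl member.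

Let us turn to the transition states. Charges are IAO charges and bond orders are Wiberg bond orders in the IAO basis, at B3LYP-D3(BJ)/def2-SVP. The transition state is early in both members.

The ring sits on N9. The bond to ask about next is H9-N9, set beside its partner H9-N4. At the transition state of the 4-methoxyphenyl member, H9-N9 and H9-N4 are about equally far along, and at the transition state of the 4-fluorophenyl member, H9-N9 and H9-N4 are about equally far along.

Now we cross to the boron side and set H9-N9 beside B8-H8. At the transition state of the 4-methoxyphenyl member, H9-N9 is further along than B8-H8, and at the transition state of the 4-fluorophenyl member, H9-N9 is further along than B8-H8.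

Then we take the pair B8-H8 and H8-C3. At the transition state of the 4-methoxyphenyl member, B8-H8 and H8-C3 are about equally far along, and at the transition state of the 4-fluorophenyl member, B8-H8 and H8-C3 are about equally far along.

How evenly do the bonds change across the two members? The synchronicity at the transition state of the 4-methoxyphenyl member, 0.65, is larger than that at the transition state of the 4-fluorophenyl member, 0.58. The two members are about the same in the mean share of their change in bond order that the four forming and breaking bonds have made, the charge on H9, the charge on N9, the charge on B8, the charge on H8 and the charge on C3, all at the transition state.

That leaves the imine nitrogen, N4. The charge on N4 at the transition state of the 4-fluorophenyl member, -0.20 e, is more positive than that at the transition state of the 4-methoxyphenyl member, -0.23 e.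

Where does the step end? The reaction energy in electronic energy between the separate, relaxed molecules of the two sides at ωB97M-V/def2-TZVP//B3LYP-D3(BJ)/def2-SVP in the gas phase for the 4-fluorophenyl member, -33.1 kcal/mol, and that for the 4-methoxyphenyl member, -32.3 kcal/mol, are about the same.

Last, we look at the level that gave the geometries: the barrier in electronic energy above the separated molecules at B3LYP-D3(BJ)/def2-SVP in the gas phase for the 4-fluorophenyl member, 1.3 kcal/mol, is lower than that for the 4-methoxyphenyl member, 2.4 kcal/mol.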